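`C=C[N:3]=[N+:1]=[N-:5].CC(=O)OCC[C:8]#[CH:9]>>C=C[n:3]1[n:1][n:5][c:8](CCOC(C)=O)[cH:9]1`

`C=C[N:3]=[N+:1]=[N-:5].CC(=O)N(C)C[C:8]#[CH:9]>>C=C[n:3]1[n:1][n:5][c:8](CN(C)C(C)=O)[cH:9]1`

Taken from left to right as drawn, the one reaction is a 1,3-dipolar cycloaddition of an azide to an alkyne and so is the other.

In the acetoxymethyl member and in the acetyl(methyl)amino member alike, the left-hand side holds two separate molecules: the azide `C=C[N:3]=[N+:1]=[N-:5]`, whose chain N3, N1, N5 carries a vinyl group on N3, and a terminal alkyne with a hydrogen on C9 and a methylene carbon on C8. This alkyne is `[CH:9]#[C:8]CCOC(C)=O` in the acetoxymethyl member and `[CH:9]#[C:8]CN(C)C(C)=O` in the acetyl(methyl)amino member. The right-hand side of each reaction is a single molecule, a triazole with a five-membered ring: `C=C[n:3]1[cH:9][c:8](CCOC(C)=O)[n:5][n:1]1` and `C=C[n:3]1[cH:9][c:8](CN(C)C(C)=O)[n:5][n:1]1` respectively. The ring runs N3, N1, N5, C8, C9. Two bonds stand on the right-hand side that the left-hand side lacks: N3-C9 forms and N5-C8 forms. The triple bond C8-C9 is gone, and C8 and C9 stay joined as ring neighbours. The changed group stands on none of these atoms. C8 bears the methylene carbon on the alkyne and on the ring alike, and the group is attached to that methylene: the acetoxymethyl group in the acetoxymethyl member, the acetyl(methyl)amino group in the acetyl(methyl)amino member. On each side this methylene carbon separates the group from C8.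

For both members the reaction energy is taken between the separate, relaxed molecules of the two sides, right-hand side less left-hand side; the four reaction energies are computed at B3LYP-D3(BJ)/def2-SVP for the gas phase; lower means further towards the negative; at 1.0 kcal/mol or less apart, two reaction energies are too close to call; neither kind of energy has structures of its own: structures and harmonic frequencies are those of B3LYP-D3(BJ)/def2-SVP; in the free energies the temperature is 298.15 K and each molecule is an ideal gas at 1 atm; a product that is one molecule has less free motion than the two reactants had, and only the free energy counts that loss of entropy.

In electronic energy the reaction energy of the acetoxymethyl member is -73.3 kcal/mol and that of the acetyl(methyl)amino member -76.4 kcal/mol, so that the acetyl(methyl)amino member lies 3.1 kcal/mol lower.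

The acetoxymethyl member's reaction energy in free energy amounts to -54.5 kcal/mol, the acetyl(methyl)amino member's to -58.3 kcal/mol; the two differ by 3.8 kcal/mol, with the acetyl(methyl)amino member the lower.

On paper, the acetyl(methyl)amino member's reaction forwards and the acetoxymethyl member's backwards add up to an exchange, whose energy is the acetyl(methyl)amino member's reaction energy less the acetoxymethyl member's.

On going from electronic energy to free energy the reaction energy of the acetoxymethyl member shifts by +18.8 kcal/mol, the one of the acetyl(methyl)amino member by +18.1 kcal/mol; with its sign, the difference is -3.1 kcal/mol before and -3.8 kcal/mol after the change, 0.7 kcal/mol apart.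

For 420 pairs from 327 reactions of the class, the median sizes are 18.2 kcal/mol for the shift of a reaction energy and 0.4 kcal/mol for the change of a difference; in eight pairs out of ten the change stays at 0.8 kcal/mol or less; for the 264 pairs that can be ranked in electronic energy, the ranking in free energy is the same in 225, reversed in none and too close to call in 39; that count includes this pair.

Looking ahead to the next pair of this class, the difference in free energy can be put equal to the one in electronic energy, a rule that is off by 0.8 kcal/mol or less eight times out of ten; the ranking is kept in 225 of 264 ranked pairs; for a single reaction energy the median shift is 18.2 kcal/mol, two times the difference's 0.4 kcal/mol or more; agreement between the two settings is counted; the accuracy of the harmonic treatment is a separate matter.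

Held against that rule, this pair's difference changes by 0.7 kcal/mol, within the rule's 0.8 kcal/mol; the ranking is the same both times: the acetyl(methyl)amino member lies lower in electronic energy and in free energy.

How often such an estimate holds was counted on some computed cases of the class; for further cases it may hold less often.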